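`N#Cc1ccc([N:6]=[N+:9]=[N-:2])cc1.C[C:4]([N+](=O)[O-])=[CH2:8]`

Two bonds have to form here, N6-C8 and N2-C4, and none has to break. N6-N9 drops to a single bond, and C8-C4 drops to a single bond. The drawings show a double bond between N9 and N2 on both sides of the arrow. The whole change is written `N#Cc1ccc([N:6]=[N+:9]=[N-:2])cc1.C[C:4]([N+](=O)[O-])=[CH2:8]>>C[C@@:4]1([N+](=O)[O-])[N:2]=[N:9][N:6](c2ccc(C#N)cc2)[CH2:8]1`.

One reactant is the azide `N#Cc1ccc([N:6]=[N+:9]=[N-:2])cc1`. Its chain of three nitrogens runs from N6, which is bonded to the benzene ring, through N9, which carries the formal positive charge, to N2, which carries the formal negative charge. The benzene ring holds a cyano group para to N6. The other reactant is the alkene `[CH2:8]=[C:4](C)[N+](=O)[O-]`. C4 carries a methyl group and a nitro group, and C8 is the methylene end.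

The two ends of the nitrogen chain are joined to the two carbons of the alkene: N6 to C8, the methylene end, and N2 to C4, the carbon with the nitro group. That closes the ring of `C[C@:4]1([N+](=O)[O-])[CH2:8][N:6](c2ccc(C#N)cc2)[N:9]=[N:2]1`, which has five members: C4, N2, N9, N6 and C8. In the product N6 keeps the benzene ring, C4 keeps the methyl and nitro groups, and N2 and N9 are joined by a double bond. The formal charges of the nitrogen chain are gone.

That much can be read from the drawings. To go on, the path needs energies and a measure of bonding. Unless something else is named, an energy here is an electronic energy at B3LYP-D3(BJ)/def2-SVP in the gas phase, and a barrier is counted from the complex of the two partners. The bond orders are of Wiberg's kind, in the IAO basis and the charges are IAO charges.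

The path can now be followed from the reactant end. What is there to look at in the molecule at the start of the stretch? The two pairs of atoms that are to be joined, N6 with C8 and N2 with C4, and the energy at that point. At 4% of the stretch of the path in which the bonds change the electronic energy at B3LYP-D3(BJ)/def2-SVP in the gas phase is 10.3 kcal/mol above the complex of the two partners, with N6-C8 at 2.45 Å (bond order 0.07), N2-C4 at 2.66 Å (0.04).

Next comes the top of the path. How high does the transition state stand? In the calculation the climb to it comes to a barrier of 19.4 kcal/mol in electronic energy above the complex of the two partners at B3LYP-D3(BJ)/def2-SVP in the gas phase, and beside it stands a barrier of 22.9 kcal/mol in electronic energy above the complex of the two partners at ωB97M-V/def2-TZVP//B3LYP-D3(BJ)/def2-SVP in the gas phase.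

Where along the stretch does it lie? The transition state comes at 44% of the stretch of the path in which the bonds change, and judged by how far the bond changes have come, the transition state is early.

Do the two new bonds change together or one after the other? Each new bond has its own midpoint to read. N6-C8 is half changed at 53% of the stretch of the path in which the bonds change, and N2-C4 is half changed at 58% of that stretch.

Does the path pause at an intermediate on the way to the ring? The path has a single stage.

Now to the product end of the stretch, and to the same two pairs of atoms, N6 with C8 and N2 with C4. At 99% of the stretch of the path in which the bonds change the electronic energy at B3LYP-D3(BJ)/def2-SVP in the gas phase is 11.9 kcal/mol below the complex of the two partners, with N6-C8 at 1.53 Å (bond order 0.92), N2-C4 at 1.59 Å (0.90).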